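`COc1ccc([C:5]2=[C:6](F)[C:7](=[O:1])[C:10](=[O:2])[O:4]2)cc1`

The forecaster reasoned from one atom of the ring, the carbonyl carbon C10. The step as drawn is `COc1ccc([C:5]2=[C:6](F)[C:7](=[O:1])[C:10](=[O:2])[O:4]2)cc1>>COc1ccc([C:5]([C:6](F)=[C:7]=[O:1])=[O:4])cc1.[C-:10]#[O+:2]`. The step drawn here, read from left to right, is a loss of carbon monoxide from a furan-2,3-dione to an alpha-oxoketene. The five-membered ring of the reactant holds O4, C5, C6, C7 and C10. C10 bears O2 and C7 bears O1 as carbonyl oxygens, C6 bears the fluorine, and C5 bears the anisyl group. O4-C10 and C10-C7 break, and C10 leaves with O2 as carbon monoxide, `[C-]#[O+]`. O4-C5 rises to a double bond, C7-C6 rises to a double bond, C10-O2 rises to a triple bond and C6-C5 drops to a single bond. The remaining atoms make up `COc1ccc(C(=O)C(F)=C=O)cc1`.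

The forecaster argued that a very stable diatomic would be set free and a conjugated ketene would form, which should supply a considerable driving force. It reasoned that the price would lie in two bonds to C10 parting in a single step. The anisyl group on C5 should help by delocalizing the partial positive character at C5 and O4. The forecaster thought that the fluorine on C6 would change little. It concluded that the two groups would bring the barrier somewhat below that of the bare ring. The forecaster judged O4-C10 to be an ester bond weakened by the adjacent ketone. It expected this bond to stretch beyond C10-C7 at the transition state. The forecaster concluded that a ring only partly opened and a ketene only partly formed would put the transition state at the centre of the path.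

The calculation locates a saddle point between the ring and the two fragments, with a single imaginary frequency of 158i cm-1. Within that motion, O4-C10 makes up 29% of the stretching of the two breaking bonds in the imaginary mode, and C10-C7 makes up 71% of the stretching of the two breaking bonds in the imaginary mode. The geometry comes next, one bond at a time. The ring bond from oxygen to the departing carbon starts with an O4-C10 distance of 1.39 Å at the reactant end of the path, and the saddle point has an O4-C10 distance of 2.24 Å at the transition state. The forecast of 2.00 Å for O4-C10 is 0.24 Å shorter than the calculated value. The ring bond between the two carbonyl carbons starts with a C10-C7 distance of 1.55 Å at the reactant end of the path, and the saddle point has a C10-C7 distance of 2.27 Å at the transition state. The forecast of 1.90 Å for C10-C7 is 0.37 Å shorter than the calculated value.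

The energy of the step is the next question. Unless something else is named, an energy here is an electronic energy at ωB97M-V/def2-TZVP on geometries from B3LYP-D3(BJ)/def2-SVP in the gas phase and a barrier is counted from the minimum at the reactant end of the path. Between the two ends of the path the calculation places a 21.9 kcal/mol reaction energy between the minima at the two ends of the path, in electronic energy at ωB97M-V/def2-TZVP//B3LYP-D3(BJ)/def2-SVP in the gas phase. The forecast of a considerable driving force does not hold in electronic energy at this level: the step is uphill. For the climb itself, one set of structures, the saddle point and the minima on both sides as optimised at B3LYP-D3(BJ)/def2-SVP, gives a barrier in electronic energy above the minimum at the reactant end of the path in the gas phase of 36.8 kcal/mol at B3LYP-D3(BJ)/def2-SVP, 42.2 kcal/mol at PBE0-D3(BJ)/def2-TZVP, 35.8 kcal/mol at ωB97X-D/6-311+G(d,p), 37.1 kcal/mol at ωB97X-D/def2-TZVP and 34.0 kcal/mol at ωB97M-V/def2-TZVP. The blind forecast of 29.0 kcal/mol for the barrier in electronic energy above the minimum at the reactant end of the path at ωB97M-V/def2-TZVP//B3LYP-D3(BJ)/def2-SVP in the gas phase lies 5.0 kcal/mol under the calculated value.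

How far has the electronic structure come at the saddle point? Charges are IAO charges and bond orders are Wiberg bond orders in the IAO basis, at B3LYP-D3(BJ)/def2-SVP. For the two departing bonds, the bond order of C10-C7 at the transition state, 0.23, is larger than that of O4-C10, 0.16. The carbon and oxygen framework left behind shows a bond order of 1.62 for O4-C5 at the transition state, a bond order of 1.46 for C7-C6 and a bond order of 1.12 for C6-C5. The two carbonyl units carry a bond order of 2.45 for C10-O2 and a bond order of 2.02 for C7-O1. The departing carbon goes from a charge of 0.47 e on C10 at the reactant end of the path to a charge of 0.23 e on C10 at the transition state. Its ring neighbour goes from a charge of 0.26 e on C7 at the reactant end of the path to a charge of 0.42 e on C7 at the transition state. On the scale of the whole change, O4-C10 has covered 85% of the way to its product bond order, and C10-C7 has covered 74% of the way to its product bond order. On average the two breaking bonds stand at 80% of their change in bond order, with a synchronicity of 0.93 at the transition state. The blind forecast that the transition state would be central does not hold: the transition state is late.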